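`FC(F)[CH2:1][OH:8].FC(F)[C:3](C1CCC1)=[O:9]`

Start with the alcohol: C1 carries a difluoromethyl group, two hydrogens including H1, and the oxygen O8, and O8 carries H8. The other molecule is a ketone. Its carbonyl carbon C3 carries a second difluoromethyl group and a cyclobutyl group, and its carbonyl oxygen is O9.

The step is drawn as `FC(F)[CH2:1][OH:8].FC(F)[C:3](C1CCC1)=[O:9]>>FC(F)[CH:1]=[O:8].FC(F)[C@@H:3](C1CCC1)[OH:9]`.

The step drawn here, read from left to right, is an uncatalysed transfer of two hydrogens from an alcohol to a carbonyl group.

Reading the drawing, H1-C1 breaks and H1-C3 forms, while O8-H8 breaks and H8-O9 forms. The C1-O8 bond rises to a double bond and C3-O9 drops to a single bond, leaving an aldehyde and a secondary alcohol.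

From the structures one would expect the difluoromethyl group next to C1 to make H1 less hydridic and harder to remove. The same group on C3 should make that carbon readier to take the hydride, while the cyclobutyl group should work slightly against that. The forecaster reasoned that the fluorines would also make the proton on O8 somewhat more acidic. The forecaster judged that two hydrogens moving at once in one cyclic arrangement, with charge separation building up, should make the crossing hard. For the balance of the step, the forecaster reasoned that the second carbon group of a ketone would stabilise its carbonyl more than its alcohol. The new aldehyde should also suffer from the difluoromethyl group on its carbonyl, so the step should come out uphill.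

Now for the numbers: energies are given in electronic energy at ωB97M-V/def2-TZVP//B3LYP-D3(BJ)/def2-SVP in the gas phase and a barrier is counted from the separated molecules, unless something else is named. The calculation gives a 30.5 kcal/mol barrier in electronic energy above the separated molecules at ωB97M-V/def2-TZVP//B3LYP-D3(BJ)/def2-SVP in the gas phase.

The blind forecast of 38.0 kcal/mol for the barrier in electronic energy above the separated molecules at ωB97M-V/def2-TZVP//B3LYP-D3(BJ)/def2-SVP in the gas phase was 7.5 kcal/mol too high.

Taking the kinds of energy in turn, the next entry is a 27.2 kcal/mol barrier in electronic energy with zero-point energy above the separated molecules at ωB97M-V/def2-TZVP//B3LYP-D3(BJ)/def2-SVP in the gas phase. Enthalpy comes in as a 26.6 kcal/mol barrier in enthalpy above the separated molecules at ωB97M-V/def2-TZVP//B3LYP-D3(BJ)/def2-SVP in the gas phase. For free energy the figure is a 40.7 kcal/mol barrier in free energy (harmonic, 1 atm) above the separated molecules at ωB97M-V/def2-TZVP//B3LYP-D3(BJ)/def2-SVP in the gas phase.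

The treatment of low modes after Grimme gives each vibration an entropy between that of a harmonic oscillator and that of a free rotor, closer to the rotor the softer the vibration, and it leaves zero-point energy and enthalpy harmonic.

That treatment brings a 41.3 kcal/mol barrier in free energy (low modes after Grimme, 1 atm) above the separated molecules at ωB97M-V/def2-TZVP//B3LYP-D3(BJ)/def2-SVP in the gas phase. The standard state is the last thing to change, and the harmonic treatment then has a 38.8 kcal/mol barrier in free energy (harmonic, 1 M) above the separated molecules at ωB97M-V/def2-TZVP//B3LYP-D3(BJ)/def2-SVP in the gas phase. Its counterpart with the softened low modes is a 39.4 kcal/mol barrier in free energy (low modes after Grimme, 1 M) above the separated molecules at ωB97M-V/def2-TZVP//B3LYP-D3(BJ)/def2-SVP in the gas phase.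

Now to where the step leads. The path ends with a 9.5 kcal/mol reaction energy in electronic energy between the minima at the two ends of the path at ωB97M-V/def2-TZVP//B3LYP-D3(BJ)/def2-SVP in the gas phase. The geometry method has a 10.5 kcal/mol reaction energy in electronic energy between the minima at the two ends of the path at B3LYP-D3(BJ)/def2-SVP in the gas phase. The separate molecules show a 4.7 kcal/mol reaction energy in electronic energy between the separate, relaxed molecules of the two sides at ωB97M-V/def2-TZVP//B3LYP-D3(BJ)/def2-SVP in the gas phase.

The blind forecast of 4.0 kcal/mol for the reaction energy in electronic energy between the separate, relaxed molecules of the two sides at ωB97M-V/def2-TZVP//B3LYP-D3(BJ)/def2-SVP in the gas phase was 0.7 kcal/mol too low, which counts as a hit.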